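`C[C:4](C)=[C:1]=[NH:2].O=[C:3]=[O:8]`

Problem. A ketenimine that carries two methyl groups on C4 and a hydrogen on N2 adds to carbon dioxide and gives one product, a cyano acid: `C[C:4](C)=[C:1]=[NH:2].O=[C:3]=[O:8]>>C[C:4](C)([C:3](=O)[OH:8])[C:1]#[N:2]`. How high is the barrier, and what is the reaction energy?

The saddle point and the energies are the RGD1 data set's: electronic energies at B3LYP-D3/TZVP in the gas phase, each side as the set optimised it, each molecule on its own. The set assigned the saddle point to this reaction with a trained classifier and reports no path followed from it at a DFT level. Bond orders (Wiberg, IAO basis) and IAO charges are ours, at B3LYP-D3(BJ)/def2-SVP on the set's geometries.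

Solution. Read the drawn structures side by side. In the reactants C4 and C3 belong to different molecules, and H2 is bonded to N2. In the product C4-C3 is a new bond, O8-H2 is a new bond, and N2-H2 is lost. C4-C1 and C3-O8 drop to single bonds, and C1-N2 rises to a triple bond. The atoms C4, C1, N2, H2, O8 and C3 make up the ring of six reacting atoms at the transition state.

What does a solver have to judge? How close C4 and C3 stand at the saddle point, where H2 sits between N2 and O8, and what the climb costs.

The forecaster reasoned that C4 would attack C3 as the nucleophilic carbon, helped by its two methyl groups. It expected the carbon-carbon contact to be fairly advanced at the saddle point. The forecaster thought that O8 would pull on H2 only once charge had built up on it, and that the near-linear unit C4, C1, N2 would keep O8 away. H2 was therefore expected to stay closer to N2. For the barrier, the forecaster assumed a costly back reaction, since the cyano group should be an awkward proton acceptor. It reasoned that subtracting a distinct release of energy would leave the forward climb.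

The optimised saddle point has C4-C3 at 1.99 Å and O8-H2 at 1.36 Å and N2-H2 at 1.20 Å at the transition state. On the carbon-carbon contact: the forecast of 1.90 Å for C4-C3 is 0.09 Å shorter than the calculated value and counts as a hit. For the hydrogen's new partner, the forecast of 1.60 Å for O8-H2 is 0.24 Å longer than the calculated value. The bond orders add that at the transition state, N2-H2 and O8-H2 are about equally far along.

Now the energies. The climb comes out as a barrier of 27.4 kcal/mol above the separate reactants. The blind forecast of 20.0 kcal/mol for the barrier lies 7.4 kcal/mol under the calculated value. The product side gives a reaction energy of -11.7 kcal/mol. The way back has a reverse barrier of 39.1 kcal/mol above the product.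

The answer: a barrier of 27.4 kcal/mol above the separate reactants at B3LYP-D3/TZVP; a reaction energy of -11.7 kcal/mol at B3LYP-D3/TZVP.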